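`C[C:4](N)=[CH2:1].C[O:9][CH3:2]`

Two bonds have to be made, C2-C1 and O9-C4, and one has to be broken, C2-O9, in `C[C:4](N)=[CH2:1].C[O:9][CH3:2]>>C[O:9][C:4](C)(N)[CH2:1][CH3:2]`. A class here gathers steps in which the same bonds change; in this step a carbon-carbon bond forms, a carbon-oxygen bond forms, a carbon-oxygen bond breaks and a carbon-carbon double bond becomes a single bond; its fellow members are steps that start from two molecules, from a public data set, recomputed here. Membership goes by the changing bonds and by which of them share an atom, not by what else the molecules bear; the largest member has 10 non-hydrogen atoms.

One molecule is an enamine with a primary amino group, and both molecules are neutral. Its double bond runs between C4 and C1: C4 carries the amino nitrogen and a methyl group, and C1 is a terminal methylene. The other molecule is dimethyl ether, with O9 between two methyl carbons, of which C2 is the one that reacts. C2-O9 breaks, and the two halves of the ether add across the alkene: the methyl group C2 lands on C1, and the methoxy group built on O9 lands on C4. C4-C1 drops to a single bond. At the saddle point the reacting atoms C1, C2, O9 and C4 make a ring of four atoms. In the product C4 bears a methoxy group, the amino group, a methyl group and an ethyl group whose methylene is C1 and whose methyl end is C2.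

Barriers from the separated molecules, in electronic energy, in the gas phase, on geometries optimised at B3LYP-D3(BJ)/def2-SVP. This step's barrier reads 75.5 kcal/mol at B3LYP-D3(BJ)/def2-SVP and 82.9 kcal/mol at ωB97M-V/def2-TZVP, a move by +7.4 kcal/mol. The class's own record, 179 steps computed alike: a median move of +5.3 kcal/mol, eight of ten from +2.7 kcal/mol to +9.2 kcal/mol: this step lies inside that span. Add the class's median to a barrier at B3LYP-D3(BJ)/def2-SVP: in eight of ten or more of these steps the sum lay within 3.9 kcal/mol of the barrier at ωB97M-V/def2-TZVP; on a next step of the class allow for as much. For this step the sum of 75.5 kcal/mol and the median is 80.8 kcal/mol; the barrier at ωB97M-V/def2-TZVP is 82.9 kcal/mol, 2.1 kcal/mol away, within the allowance; without the median the distance is 7.4 kcal/mol. This step is one of the 179 steps counted.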